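The bonds to be made in `Cl[C:2]#[N+:3][O-:1].COC(=O)[C:5]1=[CH:4]CCC1=O>>COC(=O)[C@:5]12C(=O)CC[C@H:4]1[O:1][N:3]=[C:2]2Cl` are C2-C5 and O1-C4, and no bond is cut outright. In the drawn structures C5-C4 drops to a single bond, and C2-N3, drawn triple in `[O-:1][N+:3]#[C:2]Cl`, is drawn double in `COC(=O)[C@:5]12C(=O)CC[C@H:4]1[O:1][N:3]=[C:2]2Cl`. The partner `[O-:1][N+:3]#[C:2]Cl` is a short chain: chlorine on C2, C2 triply bonded to N3, and N3 bonded to O1, with a formal positive charge on N3 and a formal negative charge on O1. The other partner, `COC(=O)[C:5]1=[CH:4]CCC1=O`, is a carbocycle of five ring atoms with one double bond, C5-C4. C5 carries the ester group and is bonded directly to the ketone carbon of the ring; C4 carries one hydrogen and is bonded to a methylene group. The ends of the chain, C2 and O1, can meet the ends of that double bond in two ways. The drawn product pairs C2 with C5 and O1 with C4, so the oxygen arrives at the carbon bearing hydrogen, and the carbon bearing chlorine arrives at the carbon bearing the ester group. C5 thereby becomes a quaternary centre bonded to the ester carbon, the ketone carbon, C4 and C2. C4 keeps its hydrogen and its methylene neighbour and takes on O1. The formal charges are absent from the product, where N3 has a single bond to O1 and a double bond to C2, and C2 keeps its chlorine. The product holds O1, N3, C2, C5 and C4 in a new ring fused to the carbocycle along C5-C4, and C5 and C4 are both stereocentres as drawn. Both new bonds form in the same step. At the saddle point the reacting atoms form a ring of five atoms, with a carbonyl group turned s-cis to the reacting double bond beside it.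

No structure was relaxed in a solvent: each number there rests on single points at the gas-phase geometries and is set against the gas phase; energies are electronic, at B3LYP-D3(BJ)/def2-SVP, the barrier counted from the complex of the two partners; 0.5 kcal/mol or less counts as about the same. In the calculation, this addition has a barrier of 10.7 kcal/mol in the gas phase. The conductor-like model leaves the barrier unchanged to the tenth of a kcal/mol in acetonitrile and leaves it unchanged to the tenth of a kcal/mol in toluene: both count as about the same as in the gas phase. SMD lowers the barrier by 0.2 kcal/mol in acetonitrile and raises it by 0.2 kcal/mol in toluene: both count as about the same as in the gas phase. Which of the two continuum models is used, the conductor-like one or SMD, moves the barrier by no more than 0.5 kcal/mol for either solvent. The charges are IAO charges. The labelled atoms are O1, N3 and C2 of the chlorine-bearing chain and C5 and C4 of the ring double bond; at them C2-C5 and O1-C4 form, C5-C4 drops to a single bond, and C2-N3 goes from triple to double as drawn. The labelled atoms bear 0.23 e less charge, whatever its sign, at the transition state than at the reactant end of the path. Take 100 steps computed alike whose labelled atoms bear over 0.10 e less charge, signs aside, at the transition state: acetonitrile in the conductor-like model lowers the barrier in 31 of them, leaves it about the same in 38 and raises it in 31; this step is among the 38 with about the same barrier; in SMD acetonitrile leaves this step's barrier about the same.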